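Two bonds have to form in `C/[N+:1]([CH2-:7])=[CH:6]/[C:5](C)=O.C[Se][CH:8]=[CH2:3]>>C[Se][C@@H:8]1[CH2:7][N:1](C)[C@@H:6]([C:5](C)=O)[CH2:3]1`: C6-C3 and C7-C8. No bond is drawn as breaking, and C3-C8 and N1-C6 each drop to a single bond. The labelled partner `C/[N+:1]([CH2-:7])=[CH:6]/[C:5](C)=O` offers two carbon ends, C7 and C6, with N1 between them, and C6 carries the carbonyl carbon C5. The labelled alkene `C[Se][CH:8]=[CH2:3]` offers C8 and C3. C7 joins C8, and C6 joins C3. The product `C[Se][C@H]1C[C@H](C(C)=O)N(C)C1` is a five-membered ring with one nitrogen atom.

Now the one change. In the methylseleno member the alkene is the one just drawn, with a methylseleno group on C8. In the methyl member the alkene is `[CH2:3]=[CH:8]C`, with a methyl group on C8, and the product is `C[C:5](=O)[C@H:6]1[CH2:3][C@H:8](C)[CH2:7][N:1]1C`. The partner that carries N1 stays as it is. The varied group sits directly on a reacting atom, one that takes on a new bond in C7-C8, and C3 stands next to that atom. Two questions are open. How high is the barrier in each member? And what differs at the transition state, at C8 and elsewhere?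

For the energies, unless something else is named, barriers are counted from the separated molecules and given in electronic energy, in the gas phase, at ωB97M-V/def2-TZVP//B3LYP-D3(BJ)/def2-SVP. In the calculation, from the methyl member to the methylseleno member the barrier in electronic energy above the separated molecules at ωB97M-V/def2-TZVP//B3LYP-D3(BJ)/def2-SVP in the gas phase goes down by 3.7 kcal/mol, from 7.4 kcal/mol to 3.7 kcal/mol.

Each transition state comes next. The methyl member passes through an endo structure, with the methyl group as the reference group on the alkene, and with the C5 carbonyl group s-cis to the N1-C6 double bond. The methylseleno member passes through an endo structure, with the methylseleno group as its reference group, and with the C5 carbonyl group s-cis to the N1-C6 double bond. By bond order is meant the Wiberg bond order in the IAO basis, by charge the IAO charge, at B3LYP-D3(BJ)/def2-SVP. As for the position along the path, the transition state is early in both members. The group stands on C8. The bond to ask about next is C7-C8, and then the bond at the other end of the alkene, C6-C3. How far has each come in the two members, and what charges do the other reacting carbons carry? The two members are about the same in the share of its change in bond order that C6-C3 has made, the share of its change in bond order that C7-C8 has made, the charge on C6, the charge on C7 and the charge on C3, all at the transition state.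

The atom that carries the varied group remains. What charge sits on C8? The charge on C8 at the transition state of the methylseleno member, -0.30 e, is more negative than that at the transition state of the methyl member, -0.14 e.

Where does the step end? On reaching the products, the reaction energy in electronic energy between the separate, relaxed molecules of the two sides at ωB97M-V/def2-TZVP//B3LYP-D3(BJ)/def2-SVP in the gas phase for the methyl member, -56.8 kcal/mol, and that for the methylseleno member, -56.3 kcal/mol, are about the same.

And the barriers at the level used for the geometries? The barrier in electronic energy above the separated molecules at B3LYP-D3(BJ)/def2-SVP in the gas phase for the methyl member, 3.5 kcal/mol, is higher than that for the methylseleno member, 0.3 kcal/mol.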